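Groups at the reacting atoms first, read straight off the drawing, for later me: `COC(=O)[N-:3]/[N+:7](C)=[N:4]/C.C[Se][CH:9]=[CH2:6]>>COC(=O)[N:3]1[N:7](C)[N:4](C)[C@@H:9]([Se]C)[CH2:6]1`. The azimine `C/[N:4]=[N+:7](\C)[N-:3]C(=O)OC` is an open chain of three nitrogens. N3 at one end carries the formal negative charge and a methoxycarbonyl group, with the carbonyl carbon bonded directly to N3. N7 in the middle carries the formal positive charge and a methyl group. N4 at the other end carries a methyl group as well and is drawn double-bonded to N7. The alkene `[CH2:6]=[CH:9][Se]C` is a vinyl group on selenium, and that selenium carries a methyl group. C9 is the alkene carbon bonded to selenium, and it has one hydrogen. C6 is the methylene end, with two hydrogens and no other group. So the two ends of the nitrogen chain differ, methoxycarbonyl on N3 and methyl on N4, and the two alkene carbons differ as well, selenium on C9 and none on C6.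

The step drawn here, read from left to right, is a 1,3-dipolar cycloaddition of an azimine to an alkene.

Now the bonds. Two bonds form, N4-C9 and N3-C6. That joins the methyl-bearing end of the chain, N4, to the selenium-bearing carbon C9, and the methoxycarbonyl-bearing end, N3, to the methylene end C6. N4-N7 drops to a single bond. C9-C6 drops to a single bond too. No atom leaves either reactant: the product holds every atom of the two molecules, and the formal charges on N3 and N7 are gone from the drawing.

The product `COC(=O)[N:3]1[CH2:6][C@H:9]([Se]C)[N:4](C)[N:7]1C` is a saturated five-membered ring of three nitrogens and two carbons. Walking round it gives N3, N7, N4, C9, C6 and back to N3. Each nitrogen still has its original group: methoxycarbonyl on N3, methyl on N7, methyl on N4. C9 now sits between N4 and C6, bears the selenium group and one hydrogen, and is drawn with a defined configuration. C6 is a ring methylene between N3 and C9. The transition state of this step has the endo shape.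

How far a bond has come means the share that it has made of its change in Wiberg bond order between the path's two ends; energies are electronic, at B3LYP-D3(BJ)/def2-SVP, in the gas phase, counted from the complex of the two partners. 17.8 kcal/mol up to the saddle point, -29.3 kcal/mol from end to end of the path. At the saddle point N4-C9 measures 2.25 Å (bond order 0.35) and N3-C6 measures 2.00 Å (bond order 0.43). At the saddle point the two forming bonds have come 38% of their way on the mean; its class, 45 steps computed alike, has a median of 39%, with eight of ten from 35% to 41%: this step lies inside that span. Of these steps the half with a reaction energy of -26.9 kcal/mol or under has its saddle points at a median of 38%, the other half at 40%: in this class the bonds have come less far at the saddle points of the more downhill steps; this step is of the more downhill half. Three classes, computed alike and ordered by their median reaction energies, each with that median and, behind it, the median of how far the bonds have come at its saddle points: 3,848 steps of the kind a Diels-Alder reaction: -34.9 kcal/mol, 35%; this step's own class, 45 steps: -26.9 kcal/mol, 39%; 333 steps of the kind a cheletropic loss of carbon monoxide from a cyclic ketone to a diene: +28.4 kcal/mol, 58%. On a next step of this step's class allow for 4 points to either side of the class's median: eight of ten or more of its steps lie within that; less far the more downhill that next step is.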